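`Br[c:8]1[cH:3][cH:6]o[cH:7]1.C/[CH:4]=[CH:9]/C#N`

Six atoms carry the change in this cycloaddition, and at the saddle point they close a ring of six: C6, C3, C8 and C7 of the furan `Brc1ccoc1`, and C4 and C9 of the alkene `C/C=C/C#N`. The labelled reaction is `Br[c:8]1[cH:3][cH:6]o[cH:7]1.C/[CH:4]=[CH:9]/C#N>>C[C@H:4]1[C@H:6]2O[C@H:7]([C:8](Br)=[CH:3]2)[C@@H:9]1C#N`. In the furan, C8 bears the bromine, while C6 and C7 both flank the ring oxygen. In the alkene, C4 bears the methyl group and C9 the cyano group. Two new bonds appear: C6-C4 forms and C7-C9 forms. Within the furan, C6-C3 drops to a single bond, C8-C7 drops to a single bond, and C3-C8 rises to a double bond. The alkene bond C4-C9 drops to a single bond. The product `C[C@@H]1[C@@H](C#N)[C@@H]2O[C@H]1C=C2Br` is an oxygen-bridged bicycle that keeps the bromine on the remaining double bond. The approach located in the calculation is the endo one.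

The saddle point and the minima on both sides were optimised at B3LYP-D3(BJ)/def2-SVP in the gas phase; all other levels considered are single points on those geometries. Two questions are open for this case. How high is the barrier? And how does its value depend on the level at which the energy is evaluated?

As a convention for what comes next, energies are given in electronic energy at B3LYP-D3(BJ)/def2-SVP in the gas phase, unless something else is named, and a barrier is counted from the separated molecules. The dispersion term can be isolated within the geometry's own level: at B3LYP-D3(BJ)/def2-SVP, in electronic energy, the D3(BJ) dispersion term lowers the barrier, counted from the separated molecules, by 9.5 kcal/mol. Keeping the dispersion-corrected description and exchanging only the basis set gives the next comparison: in electronic energy in the gas phase, the change from B3LYP-D3(BJ)/def2-SVP to B3LYP-D3(BJ)/6-31G(d)//B3LYP-D3(BJ)/def2-SVP moves the barrier, counted from the separated molecules, by 0.6 kcal/mol, which counts as about the same. For the remaining level, in electronic energy in the gas phase, the change from B3LYP-D3(BJ)/def2-SVP to ωB97M-V/def2-TZVP//B3LYP-D3(BJ)/def2-SVP raises the barrier, counted from the separated molecules, by 3.6 kcal/mol.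

The barriers themselves can now be set side by side: on the geometries optimised at B3LYP-D3(BJ)/def2-SVP, the saddle point's and those of the minima on both sides, the barrier in electronic energy above the separated molecules in the gas phase comes to 18.3 kcal/mol at B3LYP-D3(BJ)/def2-SVP, 27.9 kcal/mol at B3LYP/def2-SVP, 17.7 kcal/mol at B3LYP-D3(BJ)/6-31G(d) and 21.9 kcal/mol at ωB97M-V/def2-TZVP.

What of the balance between the two sides of the reaction? The geometry's own level yields a -9.5 kcal/mol reaction energy in electronic energy between the separate, relaxed molecules of the two sides at B3LYP-D3(BJ)/def2-SVP in the gas phase. With the dispersion term left out, the calculation finds a -0.3 kcal/mol reaction energy in electronic energy between the separate, relaxed molecules of the two sides at B3LYP/def2-SVP//B3LYP-D3(BJ)/def2-SVP in the gas phase. The other basis set gives a -11.5 kcal/mol reaction energy in electronic energy between the separate, relaxed molecules of the two sides at B3LYP-D3(BJ)/6-31G(d)//B3LYP-D3(BJ)/def2-SVP in the gas phase. The final entry of the series is a -14.2 kcal/mol reaction energy in electronic energy between the separate, relaxed molecules of the two sides at ωB97M-V/def2-TZVP//B3LYP-D3(BJ)/def2-SVP in the gas phase.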